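Look at what sits on the reacting atoms in `C[C:5](=[O:1])/[CH:4]=[CH:9]/Cl.C[C:7](C)=[CH:6]c1ccco1>>C[C:5]1=[CH:4][C@H:9](Cl)[C@@H:6](c2ccco2)[C:7](C)(C)[O:1]1`. In `C[C:5](=[O:1])/[CH:4]=[CH:9]/Cl`, C5 carries a methyl group, a double bond to O1 and a single bond to C4. C4 is double-bonded to C9, and C9 carries the chlorine. In `C[C:7](C)=[CH:6]c1ccco1`, C7 carries two methyl groups and is double-bonded to C6, and C6 carries the furan ring. Two bonds form, C9-C6 and O1-C7. C4-C5 rises to a double bond. C9-C4 drops to a single bond, as do C5-O1 and C6-C7. The ring drawn in `C[C:5]1=[CH:4][C@H:9](Cl)[C@@H:6](c2ccco2)[C:7](C)(C)[O:1]1` has six members, one of them oxygen. C9 keeps its chlorine, C6 its furan ring and C7 its two methyl groups.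

The step drawn here, read from left to right, is a hetero-Diels-Alder reaction of a heterodiene with an alkene.

The forecaster reasoned that C6 would be the nucleophilic carbon of the alkene, with the two methyl groups on C7. It judged C9 to be the electrophilic end of the chlorine-bearing partner and O1 the weakly bonding end. From the structures one would expect C9-C6 to change before O1-C7. The forecaster pictured a single transition state with O1-C7 closing in a later stretch of the path, and it expected a path in two stages. The forecaster expected a moderate barrier from a good pairing of the two partners and a strongly nucleophilic alkene. The forecaster judged the transition state to be central.

Now for the calculation. What follows is electronic energy at B3LYP-D3(BJ)/def2-SVP in the gas phase, with each barrier counted from the complex of the two partners, wherever nothing else is named. This step's numbers are for its exo transition state. Bond orders are Wiberg bond orders in the IAO basis and charges are IAO charges.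

The atoms to watch are C9 and C6 in one pair, O1 and C7 in the other. 23% into the stretch of the path in which the bonds change, the electronic energy at B3LYP-D3(BJ)/def2-SVP in the gas phase stands at 21.7 kcal/mol above the complex of the two partners; C9-C6 is 2.41 Å long (bond order 0.14), O1-C7 is 2.30 Å long (0.10).

Where does the transition state lie? The transition state lies at 50% of the stretch of the path in which the bonds change.

How far have the forming bonds come there? The blind forecast that the transition state would be central holds: early or late is judged here by the bond orders: on average the two forming bonds have come 41% of their way at the transition state (early under 40%, late over 60%), which makes it central; the place on the way, in per cent of the stretch, is a second measure.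

How high is the transition state? The calculation gives a barrier of 31.7 kcal/mol in electronic energy above the complex of the two partners at ωB97M-V/def2-TZVP//B3LYP-D3(BJ)/def2-SVP in the gas phase. Beside it stands a barrier of 28.4 kcal/mol in electronic energy above the complex of the two partners at B3LYP-D3(BJ)/def2-SVP in the gas phase. The blind forecast of 15.0 kcal/mol for the barrier in electronic energy above the complex of the two partners at B3LYP-D3(BJ)/def2-SVP in the gas phase lies 13.4 kcal/mol under the calculated value.

Do C9-C6 and O1-C7 change at once or one behind the other? The blind forecast that C9-C6 would change before O1-C7 along the path has the numbers leaning in its favour: they put C9-C6 ahead, though not by enough on every measure for a firm call. Bond by bond, C9-C6 reaches half of its change at 52% of the stretch of the path in which the bonds change, and O1-C7 reaches half of its change at 59% of that stretch.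

On the shape of the path, the blind forecast that the path would run in two stages does not hold: the path runs in one stage.

Now C9-C6 and O1-C7 once more. 97% into the stretch of the path in which the bonds change, the electronic energy at B3LYP-D3(BJ)/def2-SVP in the gas phase stands at 0.4 kcal/mol below the complex of the two partners; C9-C6 is 1.60 Å long (bond order 0.93), O1-C7 is 1.59 Å long (0.82).

The path goes on beyond the point at 97% of that stretch: the energy there is still 17.9 kcal/mol above the minimum at the product end of the path. The step comes to a -18.3 kcal/mol reaction energy in electronic energy between the minima at the two ends of the path at B3LYP-D3(BJ)/def2-SVP in the gas phase.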